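`[H]/N=[C:4](/C)[O:9]C.C=[CH:7]N`

Start with the ring of reacting atoms at the saddle point: four atoms, C4, O9, H7 and C7, and each bond that changes is one edge of that ring. Here is the reaction as drawn: `[H]/N=[C:4](/C)[O:9]C.C=[CH:7]N>>C[OH:9].[H]/N=[C:4](/C)[C:7](=C)N`. The steps of one class all share one pattern of changing bonds between the same elements; in this step a carbon-carbon bond forms, a hydrogen-oxygen bond forms, a carbon-hydrogen bond breaks and a carbon-oxygen bond breaks; the members are steps that start from two molecules, taken from a public data set and computed anew. The class takes in which changing bonds share an atom and leaves out all else in a structure; in size the members go up to 10 non-hydrogen atoms.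

What are the two molecules? On the left of the arrow you have an imidate, methyl acetimidate. Its carbon C4 carries three things: a double bond to a nitrogen that bears one hydrogen, a methyl group, and the oxygen O9, which bears a methyl group of its own. The partner is vinylamine. Its carbon C7 carries an amino group, the hydrogen H7 and a double bond to a methylene end.

Which bonds change? Look at the two carbons: C4-C7 forms, and this new bond joins the two molecules. Between C4 and the methoxy oxygen, C4-O9 breaks. At the other carbon, C7-H7 breaks, and on the oxygen O9-H7 forms.

What comes out? You get methanol, with the former H7 on O9, and a new molecule in which C4 bears C7 where O9 stood.

One level throughout, B3LYP-D3(BJ)/def2-SVP, geometries and harmonic frequencies included; 298.15 K, ideal gases at 1 atm each; in this class two molecules meet at the saddle point; each barrier is taken from the separated molecules. A Gibbs free energy of activation adds to the electronic barrier the changes in zero-point energy, thermal enthalpy and, times minus the temperature, entropy. In electronic energy the barrier is 72.6 kcal/mol, in free energy 79.6 kcal/mol: this step's correction comes to +7.0 kcal/mol. At the saddle point the two partners travel and tumble as one body; the free motion that is lost shows in the entropy term, +11.2 kcal/mol by itself. Four in five of 71 counted steps of the class show a correction from +6.4 kcal/mol to +9.4 kcal/mol, median +8.2 kcal/mol; this step's correction lies inside that range. On a further step of the class add 8.2 kcal/mol to the electronic barrier and keep a margin of 1.8 kcal/mol: that held in at least four of five counted steps. Checked on this step itself: 80.8 kcal/mol from the rule, 79.6 kcal/mol from the calculation, a distance of 1.2 kcal/mol, inside the margin. On the same geometries the more reliable ωB97M-V/def2-TZVP gives this step an electronic barrier of 82.1 kcal/mol.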